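`[CH:7]#[N+:3][CH2-:6].CC(C)O[C:2]1=[CH:1]CCC1`

Student: Could you walk me through this reaction, from the two molecules to the new ring?

Tutor: Two bonds have to be made, C7-C2 and C6-C1, in the reaction `[CH:7]#[N+:3][CH2-:6].CC(C)O[C:2]1=[CH:1]CCC1>>CC(C)O[C@:2]12CCC[C@H:1]1[CH2:6][N:3]=[CH:7]2`. No bond has to break outright, but C2-C1 drops to a single bond and C7-N3 drops from a triple to a double bond.

Let us read the left side atom by atom. C7 carries one hydrogen and is triply bonded to N3. N3 bears the formal positive charge and is singly bonded to C6, a methylene end with the formal negative charge. The partner molecule holds a five-membered carbon ring with one double bond and an isopropoxy group. That double bond is C2-C1, and the oxygen of the isopropoxy group is bonded to C2.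

Now keep four atoms in view: C7, C6, C2 and C1. C7 pairs with C2 and C6 pairs with C1, so the three atoms C7, N3 and C6 and the two atoms C2 and C1 close up into one ring. The product holds two five-membered rings that share one bond. C2 and C1 are the two atoms shared by those rings, and N3 and C6 carry no formal charge there. Every hydrogen stays on the atom that carried it.

As drawn, from left to right, this step is a 1,3-dipolar cycloaddition of a nitrile ylide to an alkene. In the calculation, the path runs in one stage.

The drawings leave the heights and the positions along the path open, so let us ask about those as we walk. For the numbers that come next, the level is B3LYP-D3(BJ)/def2-SVP in the gas phase, the energies are given in electronic energy and a barrier is counted from the complex of the two partners, unless something else is named. Likewise, bond orders are Wiberg bond orders in the IAO basis and charges are IAO charges.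

Put a ruler on C7-C2 and C6-C1. On the computed path, 3% into the stretch of the path in which the bonds change, the electronic energy at B3LYP-D3(BJ)/def2-SVP in the gas phase stands at 10.3 kcal/mol above the complex of the two partners; C7-C2 is 2.72 Å long (bond order 0.06), C6-C1 is 2.67 Å long (0.06).

Where does the transition state lie? Along that path, the transition state comes at 29% of the stretch of the path in which the bonds change.

How high is it? The computed climb carries a 15.9 kcal/mol barrier above the complex of the two partners, in electronic energy at B3LYP-D3(BJ)/def2-SVP in the gas phase. Beside it stands a 17.4 kcal/mol barrier above the complex of the two partners, in electronic energy at ωB97M-V/def2-TZVP//B3LYP-D3(BJ)/def2-SVP in the gas phase.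

How far have the two forming bonds come at the transition state? From the calculation, the two forming bonds have made 26% of their change in bond order at the transition state, on average: by that measure (under 40% early, over 60% late) it is early; where it lies on the way, in per cent of the stretch, is another measure.

What do C7-C2 and C6-C1 look like on the other side of the transition state? There, 76% into the stretch of the path in which the bonds change, the electronic energy at B3LYP-D3(BJ)/def2-SVP in the gas phase stands at 20.5 kcal/mol below the complex of the two partners; C7-C2 is 1.99 Å long (bond order 0.73), C6-C1 is 1.84 Å long (0.87).

The point at 76% of that stretch is not the path's end: its energy stands 38.7 kcal/mol above the minimum at the product end of the path. The step comes to a -59.2 kcal/mol reaction energy between the minima at the two ends of the path, in electronic energy at B3LYP-D3(BJ)/def2-SVP in the gas phase. On the same geometries the more reliable ωB97M-V/def2-TZVP gives this step a reaction energy of -67.6 kcal/mol.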